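`CN(C)C(=O)[CH:2]=[N+:3]=[N-:6].CCO[C:9]#[CH:4]`

A dimethylamide group sits on C2, the carbon of the diazo unit. An ethoxy group sits on C9, the inner carbon of the alkyne, and C4 at the end of the alkyne bears a hydrogen: `CN(C)C(=O)[CH:2]=[N+:3]=[N-:6].CCO[C:9]#[CH:4]>>CCO[C:9]1=[CH:4][N:6]=[N:3][C@@H:2]1C(=O)N(C)C`

The step drawn here, read from left to right, is a 1,3-dipolar cycloaddition of a diazo compound to an alkyne.

Two bonds form, C2-C9 and N6-C4, and they close a five-membered ring of C2, N3, N6, C4 and C9 in the product. C2-N3 drops to a single bond, and C9-C4 drops from a triple to a double bond.

At what level was the structure of the saddle point found? The saddle point and the minima on both sides were optimised at B3LYP-D3(BJ)/def2-SVP. At the saddle point the reacting atoms form a ring of five atoms. Its shape is s-cis: the oxygen of the non-reacting carbonyl group on C2 lies on the same side of its bond to C2 as the double bond C2-N3. Each further level below is a single point on those geometries.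

How high is the barrier at each level, and what reaction energy comes with it? The geometry's own level is the place to start. Here the level is B3LYP-D3(BJ)/def2-SVP in the gas phase, energies are told in electronic energy and a barrier is measured from the separated molecules, save where something else is named. The step has to pass a barrier of 13.2 kcal/mol at B3LYP-D3(BJ)/def2-SVP in the gas phase, in electronic energy, above the separated molecules. Beside it stands a -58.6 kcal/mol reaction energy at B3LYP-D3(BJ)/def2-SVP in the gas phase, in electronic energy, between the separate, relaxed molecules of the two sides.

What does the dispersion term contribute to that barrier? The next level keeps the basis set and drops the term. Here the calculation arrives at a barrier of 21.7 kcal/mol at B3LYP/def2-SVP//B3LYP-D3(BJ)/def2-SVP in the gas phase, in electronic energy, above the separated molecules. The reaction energy at this point is a -52.4 kcal/mol reaction energy at B3LYP/def2-SVP//B3LYP-D3(BJ)/def2-SVP in the gas phase, in electronic energy, between the separate, relaxed molecules of the two sides. In one clause, at B3LYP-D3(BJ)/def2-SVP, in electronic energy, the D3(BJ) dispersion term lowers the barrier, counted from the separated molecules, by 8.5 kcal/mol.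

What happens on changing the basis set while the dispersion term stays? The level to ask is B3LYP-D3(BJ)/6-31G(d). On those geometries it returns a barrier of 11.8 kcal/mol at B3LYP-D3(BJ)/6-31G(d)//B3LYP-D3(BJ)/def2-SVP in the gas phase, in electronic energy, above the separated molecules. The two sides of the step are then related by a -62.6 kcal/mol reaction energy at B3LYP-D3(BJ)/6-31G(d)//B3LYP-D3(BJ)/def2-SVP in the gas phase, in electronic energy, between the separate, relaxed molecules of the two sides. Against the geometry's own level, from B3LYP-D3(BJ)/def2-SVP to B3LYP-D3(BJ)/6-31G(d)//B3LYP-D3(BJ)/def2-SVP the barrier, counted from the separated molecules, falls by 1.4 kcal/mol; both barriers are in electronic energy in the gas phase.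

And with this basis set once the dispersion term is taken off? That level is B3LYP/6-31G(d). The saddle point now carries a barrier of 20.3 kcal/mol at B3LYP/6-31G(d)//B3LYP-D3(BJ)/def2-SVP in the gas phase, in electronic energy, above the separated molecules. The matching figure for the whole step is a -56.4 kcal/mol reaction energy at B3LYP/6-31G(d)//B3LYP-D3(BJ)/def2-SVP in the gas phase, in electronic energy, between the separate, relaxed molecules of the two sides. Measured against the starting level, from B3LYP-D3(BJ)/def2-SVP to B3LYP/6-31G(d)//B3LYP-D3(BJ)/def2-SVP the barrier, counted from the separated molecules, rises by 7.1 kcal/mol; both barriers are in electronic energy in the gas phase.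

One level remains, and it brings another functional: M06-2X/6-31G(d). On the same geometries it yields a barrier of 15.5 kcal/mol at M06-2X/6-31G(d)//B3LYP-D3(BJ)/def2-SVP in the gas phase, in electronic energy, above the separated molecules. The step as a whole comes with a -62.8 kcal/mol reaction energy at M06-2X/6-31G(d)//B3LYP-D3(BJ)/def2-SVP in the gas phase, in electronic energy, between the separate, relaxed molecules of the two sides. Set beside the geometry's own level, from B3LYP-D3(BJ)/def2-SVP to M06-2X/6-31G(d)//B3LYP-D3(BJ)/def2-SVP the barrier, counted from the separated molecules, rises by 2.3 kcal/mol; both barriers are in electronic energy in the gas phase.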